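Two bonds are at stake in `[CH2:4](C(=O)N1[C@H](CN2CCCC2)CN(S(=O)(=O)c2ccc(Cl)cc2)CC1)N(C)c1ccc(c(c1)Cl)Cl.C1(N(C(c2ccccc12)=O)[O:9])=O>>[CH:4](C(N1[C@@H](CN(S(c2ccc(Cl)cc2)(=O)=O)CC1)CN1CCCC1)=O)N(C)c1ccc(Cl)c(c1)Cl.c12C(=O)N([OH:9])C(=O)c1cccc2`: C4-H4 breaks and H4-O9 forms. In kind, the step is a hydrogen atom transfer to the phthalimide N-oxyl radical. In the substrate, C4 is a methylene carbon with two heavy-atom neighbours: an amine nitrogen, which also carries a methyl group and a dichlorophenyl ring, and the carbonyl carbon of an amide. The amide nitrogen belongs to a six-membered ring, whose second nitrogen bears a sulfonyl group. O9 is bonded to the imide nitrogen of the phthalimide oxyl, and that nitrogen is flanked by two carbonyl groups. In the products, C4 keeps both neighbours and one hydrogen, while O9 carries the former H4. How far has C4-H4 stretched at the saddle point, and how close has H4 come to O9? What is the barrier, and where does the step finish? For reference, the computation returns C4-H4 of length 1.09 Å in the path's first minimum in the reactant and H4-O9 at 0.98 Å at the path's product end in the product. Between these two pictures stands the transition state, with lengths of 1.41 Å for H4-O9 and 1.22 Å for C4-H4 at the saddle point. For the energies, the scale is gas-phase free energy (low modes after Grimme, 1 atm and 298 K), from the partners' complex. Coordinates and energies rest on OrbMol v2, which is a neural network potential. The potential imitates ωB97M-V/def2-TZVPD. Every electronic energy carries a correction from a small network taught on like steps at the potential's target DFT level. The hydrogen transfer from C4 to O9 comes out with a barrier of 10.9 kcal/mol. The balance of the step is an energy change of -0.2 kcal/mol, from one end of the path to the other, with the products together as one complex. The start is one located arrangement of the partners, in one conformer, which need not be the lowest. The correction enters the electronic energy only, and the thermal terms are the potential's own.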